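Let us begin with the bonds that have to be made and broken, and you can read them straight off the reaction: `C[C:5]1=[C:7](c2ccc(Br)cc2)[O:10][C:8](=[O:3])[C:1]1=[O:6]>>C[C:5]([C:7](c1ccc(Br)cc1)=[O:10])=[C:1]=[O:6].[C-:8]#[O+:3]`. What has to break? O10-C8 and C8-C1, two bonds in the same step. What has to form? Nothing new, as drawn: each remaining change is a change of order in a bond that is already there.

Now walk round the reactant with me. Its ring has five atoms: C5, which carries the methyl group; C7, which carries the bromophenyl group; the ring oxygen O10; C8, which carries the carbonyl oxygen O3; and C1, which carries the carbonyl oxygen O6. C5 and C7 share the ring double bond, and the two carbonyl carbons C8 and C1 are joined directly to each other.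

Which atom leaves? Look at C8: it is bonded to O10 and to C1, so cutting those two bonds frees C8 with O3 and nothing else. What is that fragment? Carbon monoxide, `[C-:8]#[O+:3]`, and C8-O3 rises to a triple bond.

What stays behind? O10 has lost its partner, and O10-C7 rises to a double bond, which makes C7 a ketone carbon. C5-C7 drops to a single bond. C1 has lost its partner as well, and C1-C5 rises to a double bond. Notice where the carbon-carbon double bond stands now: in the reactant it joins C5 and C7, in the product it joins C5 and C1. C1 keeps O6, so C5, C1 and O6 make up a ketene unit, and the ring is gone. You can write the open-chain product as `C[C:5](=[C:1]=[O:6])[C:7](=[O:10])c1ccc(Br)cc1`. Does the bromophenyl group take part? None of its bonds changes as drawn; it rides along on C7, and so does the methyl group on C5.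

How high is the pass between the ring and the two fragments?

Energies are electronic, at B3LYP-D3(BJ)/def2-SVP; the barrier is counted from the minimum at the reactant end of the path; each number in a solvent rests on single points at the gas-phase geometries and is set against the gas phase; 0.5 kcal/mol or less counts as about the same. For the loss of carbon monoxide the calculation finds a barrier of 35.6 kcal/mol in the gas phase. The conductor-like model raises the barrier by 3.1 kcal/mol in acetonitrile and raises it by 1.7 kcal/mol in toluene. SMD raises the barrier by 4.4 kcal/mol in acetonitrile and raises it by 2.8 kcal/mol in toluene. The two continuum models part most for acetonitrile: SMD gives a barrier 1.3 kcal/mol higher than the conductor-like model. Charges are IAO charges. The labelled atoms are the ring atoms C5, C7, O10, C8 and C1 and the carbonyl oxygens O3 and O6, and the bonds that change at them are O10-C8, C8-C1, O10-C7, C8-O3, C1-C5, C5-C7 and C1-O6. The labelled atoms bear about as much charge, whatever its sign, at the transition state as at the reactant end of the path. Of every 100 steps computed alike whose labelled atoms bear about as much charge, signs aside, at the transition state, acetonitrile in the conductor-like model lowers the barrier in 46, leaves it about the same in 36 and raises it in 18: this step is one of the 18 with the higher barrier; in SMD acetonitrile raises this step's barrier.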